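`C[CH-:6]/[NH+:8]=[CH:3]/O.C[CH2:4]C`

Two bonds have to be made and one broken: C6-C4 and C3-H4 form, and C4-H4 breaks. One partner is `C[CH-:6]/[NH+:8]=[CH:3]/O`, with a formal negative charge on C6 and a formal positive charge on N8. The other is propane, `C[CH2:4]C`, whose secondary carbon C4 carries H4. In the product, `C[CH:6]([NH:8][CH2:3]O)[CH:4](C)C`, C6 is joined to C4, C3 carries the former H4 and the hydroxyl group, and both formal charges are gone. Two molecules thus become one, as a carbon-carbon bond is made and a hydrogen passes from one carbon to another.

How high is the barrier to this step? How far does that number differ from one level of theory to another? And does the barrier at each single-point level stand above or beneath the value at the geometry's own level, and by how much?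

The saddle point and the minima on both sides were optimised at B3LYP-D3(BJ)/def2-SVP, and each other level is a single point on those geometries. The level is B3LYP-D3(BJ)/def2-SVP in the gas phase and the energies are given in electronic energy, unless something else is named; a barrier is counted from the separated molecules. Here the step has a barrier in electronic energy above the separated molecules at B3LYP-D3(BJ)/def2-SVP in the gas phase that comes to 29.1 kcal/mol.

The next level in turn brings a barrier in electronic energy above the separated molecules at M06-2X/def2-TZVP//B3LYP-D3(BJ)/def2-SVP in the gas phase that comes to 32.8 kcal/mol. Set against B3LYP-D3(BJ)/def2-SVP, M06-2X/def2-TZVP//B3LYP-D3(BJ)/def2-SVP raises the barrier, counted from the separated molecules, by 3.7 kcal/mol, both in electronic energy in the gas phase.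

The third level brings a barrier in electronic energy above the separated molecules at ωB97M-V/def2-TZVP//B3LYP-D3(BJ)/def2-SVP in the gas phase that comes to 31.6 kcal/mol. Set against B3LYP-D3(BJ)/def2-SVP, ωB97M-V/def2-TZVP//B3LYP-D3(BJ)/def2-SVP raises the barrier, counted from the separated molecules, by 2.5 kcal/mol, both in electronic energy in the gas phase.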